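`C[C:8](C)=[N+:5]=[N-:3].C[N:7]=[CH2:1]`

Two methyl groups sit on C8, the carbon end of the diazo unit, and one methyl group sits on N7 of the other molecule, whose C1 is a methylene end: `C[C:8](C)=[N+:5]=[N-:3].C[N:7]=[CH2:1]>>C[C:8]1(C)[N:5]=[N:3][N:7](C)[CH2:1]1`.

As drawn, from left to right, this step is a 1,3-dipolar cycloaddition of a diazo compound to an imine.

What does each molecule bring to the step? On the left, C8 is double-bonded to N5, and N5 is double-bonded to the terminal atom N3; N5 bears the positive formal charge and N3 the negative one. The second molecule has its double bond between N7 and C1. On the right stands one molecule, a ring of five atoms, and it bears no formal charges.

Which bonds are new? Two bonds form: C8-C1 is a new bond from the diazo carbon to the methylene end, and N3-N7 is a new bond from the terminal nitrogen to the imine nitrogen.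

Which bonds are lost? None breaks outright. C8-N5 drops to a single bond, and C1-N7 drops to a single bond.

A single level serves throughout, B3LYP-D3(BJ)/def2-SVP in the gas phase, for geometries and harmonic frequencies too; in this class two molecules become one; for both reaction energies the reactant side's energy is taken off the product side's: a difference between the separate, relaxed molecules of the two sides.

The electronic reaction energy of this step, -32.2 kcal/mol, becomes -27.2 kcal/mol with zero-point energy: the correction amounts to +5.0 kcal/mol.

The correction is a change in zero-point energy, the energy that every vibration keeps even at absolute zero: one molecule made from two has more vibrations than the two had together.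

Taking every class together, over 22,029 computed steps in which two molecules become one, none larger than 28 non-hydrogen atoms, the median of the corrections is +4.5 kcal/mol and four in five fall between +3.4 kcal/mol and +5.6 kcal/mol; without a class to go by, the estimate is the electronic reaction energy plus 4.5 kcal/mol, give or take 1.1 kcal/mol. That margin comes from the classes counted, most of them cycloadditions, and holds less often outside them.

Counting this class alone, 68 steps give a median correction of +4.9 kcal/mol, four in five between +4.3 kcal/mol and +5.5 kcal/mol; this step's own correction lies inside that range.

On a further step of the class the estimate of the reaction energy with zero-point energy is its electronic reaction energy plus 4.9 kcal/mol, give or take 0.6 kcal/mol, that range's farthest reach from its median; neither margin says how accurate a reaction energy is at this level: each measures the spread of the correction.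

This step by the coarser rule: -27.7 kcal/mol, against -27.2 kcal/mol from the calculation, a gap of 0.5 kcal/mol, inside that rule's margin of 1.1 kcal/mol.

The class's rule, worked likewise: -32.2 kcal/mol plus 4.9 kcal/mol gives -27.3 kcal/mol, 0.1 kcal/mol from the computed -27.2 kcal/mol, inside the class's margin of 0.6 kcal/mol; on this step the class's rule is the closer of the two.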